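How high is the barrier when a methyl radical meets this substrate?

The step as drawn: `c1c2[c:2]([cH:1]n(C(N(CC)CC)=O)c2ccc1)C([C@H]1N[C@H](c2cccnc2)SC1)=O.[CH3:5]>>CCN(CC)C(N1c2ccccc2[C:2]([C@@H:1]1[CH3:5])C(=O)[C@H]1N[C@@H](SC1)c1cccnc1)=O`

As drawn, the step is an addition of a small carbon radical to a ring carbon of a five-membered aromatic ring.

Which bonds change? One bond forms, C1-C5, between the methyl carbon C5 and the ring carbon C1. None breaks. C1-C2 drops to a single bond, and in the product C2 carries the unpaired electron.

What sits on the reacting atoms? C1 carries one hydrogen and is joined to the ring nitrogen, which bears a carbonyl group with a diethylamino group on it. C2 is joined to a carbon of the fused benzene ring and carries a ketone carbonyl. That carbonyl is bonded to a second five-membered ring, which holds one sulfur and one nitrogen.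

How far apart are C1 and C5 in the transition state, and how far has C1-C2 stretched there? The transition state shows C1-C5 at 2.27 Å at the saddle point, alongside C1-C2 at 1.39 Å at the saddle. The substrate shows C1-C2 measuring 1.37 Å at the reactant end of the path. On the other side of the step stand C1-C5 at 1.53 Å at the product end of the path and C1-C2 at 1.50 Å in the path's last minimum.

What does reaching this geometry cost? Here counting starts at the isolated molecules, with gas-phase electronic energy. A neural network potential named OrbMol v2 produced geometries and energies. The calculation shows a barrier that comes to 3.6 kcal/mol. The path began from a single starting conformer.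

And where does the step come to rest? The two sides are separated by a reaction energy of -31.7 kcal/mol between the separated, relaxed molecules of both sides. The potential imitates ωB97M-V with def2-TZVPD. To match DFT on like steps, the energy of the separated reactants was raised by four tenths of a kcal/mol.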